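This case begins with what a forecaster could see before any calculation existed: the drawn structures, the bonds that change, the level of theory and the medium. It could not see any energy, distance or bond order of the path. The step as drawn is `Clc1ccccc1N1[CH2:4][CH:1]=[CH:5][CH2:3]1>>Clc1ccccc1-n1[cH:4][cH:1][cH:5][cH:3]1.[H][H]`. The reactant is a five-membered ring of one nitrogen and four carbons, and an aryl group with an ortho chlorine stands on the nitrogen. C4 and C3 flank that nitrogen, while C1 and C5 share the double bond of the ring. Reading from left to right, the bonds H4-C4 and C3-H3 break and H4-H3 forms. In the product ring C4-C1 and C5-C3 rise to double bonds, and C1-C5 drops to a single bond.

The step drawn here, read from left to right, is a loss of dihydrogen from a five-membered ring (a 1,4-elimination across the ring).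

The forecaster reasoned that the gain of the product ring would drive the step. It reasoned that two strong carbon-hydrogen bonds would still have to be paid for. The forecaster judged that the two hydrogens would start well apart and would have to swing toward one another while the ring flattened. Substituents should matter only a little, with the nitrogen lone pair and the aryl group lowering the barrier slightly. The ortho chlorine was thought to do little to the reacting atoms. The forecaster inferred one figure for the barrier from these considerations.

The geometry of the transition state came next. The forecaster expected the breaking carbon-hydrogen bonds to be stretched considerably. It reasoned that H4-H3 should already be short, since bonding between the two hydrogens should develop quickly once they approach. The forecaster pictured the breaking and forming of bonds as roughly equally complete at the transition state, and it concluded that the transition state should be central.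

How high is the step, then? What follows is electronic energy at ωB97X-D/def2-SVP on geometries from B3LYP-D3(BJ)/def2-SVP in the gas phase, with each barrier counted from the minimum at the reactant end of the path, wherever nothing else is named. The calculation gives a 53.4 kcal/mol barrier in electronic energy above the minimum at the reactant end of the path at ωB97X-D/def2-SVP//B3LYP-D3(BJ)/def2-SVP in the gas phase. The blind forecast of 42.0 kcal/mol for the barrier in electronic energy above the minimum at the reactant end of the path at ωB97X-D/def2-SVP//B3LYP-D3(BJ)/def2-SVP in the gas phase turned out 11.4 kcal/mol too low. Across the whole step there stands a reaction energy that comes to 9.1 kcal/mol in electronic energy between the minima at the two ends of the path at ωB97X-D/def2-SVP//B3LYP-D3(BJ)/def2-SVP in the gas phase.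

What does the summit of that path look like? The optimised saddle point has a single imaginary frequency of 1665i cm-1. Of the stretching of the three forming and breaking bonds in the imaginary mode, H4-H3 makes up 58%. The dihydrogen that leaves has H4-H3 at 0.76 Å at the product end of the path, and the saddle point has H4-H3 at 1.11 Å at the transition state. The forecast of 1.02 Å for H4-H3 turned out 0.09 Å too short, which counts as a hit.

On the carbon side, the reactant has H4-C4 at 1.10 Å at the reactant end of the path, and the saddle point has H4-C4 at 1.49 Å at the transition state. The forecast of 1.48 Å for H4-C4 turned out 0.01 Å too short, which counts as a hit. The remaining carbon-hydrogen bond shows C3-H3 at 1.11 Å at the reactant end of the path, and the saddle point shows C3-H3 at 1.51 Å at the transition state. H4-C4 at the transition state, 1.49 Å, and C3-H3, 1.51 Å, are about the same.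

Distances are one description of this structure, and the electrons give another. The charges are IAO charges and the bond orders are of Wiberg's kind, in the IAO basis, at B3LYP-D3(BJ)/def2-SVP. Among the bonds to hydrogen, the saddle point carries H4-H3 with a bond order of 0.40 at the transition state, H4-C4 with a bond order of 0.49 and C3-H3 with a bond order of 0.48. Within the ring, the same structure carries C4-C1 with a bond order of 1.22, C5-C3 with a bond order of 1.22 and C1-C5 with a bond order of 1.66. The two departing hydrogens can also be followed by their charges. The reactant has a charge of 0.14 e on H4 at the reactant end of the path, and the saddle point has a charge of -0.01 e on H4 at the transition state. Its partner shows a charge of 0.12 e on H3 at the reactant end of the path in the reactant, and the saddle point shows a charge of -0.02 e on H3 at the transition state.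

The course of the path comes next. Along the path the bonds change in one stage. Along the path C3-H3 and H4-C4 change together, and along the path C3-H3 and H4-H3 change together. At the transition state, C3-H3 and H4-C4 are about equally far along.

How far has each bond come at the summit? H4-H3 stands at 40% of its change in bond order at the transition state. H4-C4 stands at 47% of its change in bond order. C3-H3 stands at 48% of its change in bond order. Over the set, on average the three forming and breaking bonds stand at 45% of their change in bond order. The blind forecast that the transition state would be central holds: the transition state is central.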